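The bond to make in `C[BH-:4](C)[O+:3]=[C:2]1CCC1>>C[B:4](C)[O:3][CH:2]1CCC1` is H4-C2, and the bond to break is B4-H4. The step drawn here, read from left to right, is a hydride shift from boron to carbon in the Lewis adduct of a borane and a carbonyl compound. The reactant is cyclobutanone with its oxygen, O3, bound to a dimethylborane unit. B4 carries two methyl groups, H4 and O3, four bonds in all, and is drawn with a formal minus charge. O3 carries the formal plus charge and is double-bonded to C2, a member of the four-membered ring. C2 has no hydrogen in this structure, and its remaining two bonds go to ring methylene groups. The product is drawn with no formal charges. C2-O3 drops to a single bond, and C2 now holds the former H4. B4 is left with three bonds, to its two methyl groups and O3. The product is cyclobutanol with a dimethylboryl group on its oxygen. Each barrier stands above the reactant at its lowest located minimum; one level serves throughout, B3LYP-D3(BJ)/def2-SVP, and the energies are electronic; the geometries are those optimised in the gas phase, and a solvent model enters by single-point energies on them. In the gas phase this step's barrier is 12.4 kcal/mol; in a conductor-like polarizable continuum model of acetonitrile it is 15.0 kcal/mol, a shift of +2.6 kcal/mol with the change of medium. Taking the 257 counted steps of the class together, the barrier shifts by a median of +2.8 kcal/mol, in eight of ten steps by +2.0 kcal/mol to +3.4 kcal/mol; this step, itself counted, lies within that span. Turning to a further step of this class, the barrier in the conductor-like model of acetonitrile is estimated as the one in the gas phase plus 2.8 kcal/mol, the margin being 0.8 kcal/mol, the farthest that the span runs from its median; the margin tells how well the one medium's barrier can stand in for the other's, nothing on the continuum model's accuracy. For the step at hand, 12.4 kcal/mol plus 2.8 kcal/mol gives 15.2 kcal/mol; the calculation in the conductor-like model of acetonitrile gives 15.0 kcal/mol, a distance of 0.2 kcal/mol, inside the margin; the barrier in the gas phase, left as it is, lies 2.6 kcal/mol from the value computed in the conductor-like model of acetonitrile.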